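Student: What does this step actually involve: `C(N(c1[c:4]cc(nc1N)NCc1ccc(C(F)(F)F)cc1)C(OCC)=O)[CH:6]=[CH2:5]>>c1c(ccc(c1)CNc1c[c:4]2c(N(C(=O)OCC)C[C@H:6]2[CH2:5])c(N)n1)C(F)(F)F`?

Tutor: How close do C4 and C6 stand at the transition state, and what does it cost to get there? Let us begin with the structures. Read left to right, the step is a five-membered ring closure by an aryl radical onto an allyl group. In the reactant, C4 is a carbon of the pyridine ring and carries the unpaired electron. Its ring neighbour bears a nitrogen, and that nitrogen holds an ethoxycarbonyl group and the allyl group. In that allyl group, a methylene links the nitrogen to C6, and C5 is the terminal carbon of the double bond. The pyridine ring also bears an amino group and a benzylamino group, whose benzene ring has a trifluoromethyl group.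

Now compare the two sides. C6-C4 forms, and nothing breaks. The C5-C6 double bond falls to a single bond, and in the product the unpaired electron sits on C5. What do the two bonds look like at the transition state? The optimised structure there has C6-C4 at 2.31 Å at the transition state, beside C5-C6 measuring 1.34 Å in the transition state. For comparison, the reactant has a C5-C6 separation of 1.32 Å at the path's start. The product has C6-C4 at 1.52 Å at the path's product end, beside C5-C6 of length 1.48 Å at the product end of the path.

Now the cost. For the energies, the measure is gas-phase free energy (low modes treated after Grimme, at 298 K and 1 atm), from the starting minimum. The source of structures and energies is the neural network potential OrbMol v2. This step has a 3.6 kcal/mol barrier. And where does the step finish? The computation finds a reaction energy that comes to -33.6 kcal/mol from the first minimum to the last. The path started from a single starting conformer. The potential stands in for ωB97M-V/def2-TZVPD.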